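Two bonds are at stake in `CC(C)(C)/[CH:6]=[CH:5]\[CH2:7][SiH3:3]>>CC(C)(C)[C@@H:6]([CH:5]=[CH2:7])[SiH3:3]`. Si3-C6 forms. Si3-C7 breaks. As drawn, from left to right, this step is a 1,3-silyl shift of an allylsilane.

What do you have on the left? An open chain with no ring anywhere, built around one carbon-carbon double bond, C5-C6. C6, one end of that double bond, carries one hydrogen and a tert-butyl group. C5, the other end, carries one hydrogen and is joined by a single bond to C7. C7 is a methylene carbon, and it holds the silyl group, whose silicon, Si3, carries three hydrogens. As drawn, the double bond is cis: the tert-butyl group on C6 and the carbon C7 on C5 stand on the same side of it.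

Which atoms take part? Follow the chain and you meet three carbons in a row: C7, C5 and C6. Si3 is attached to one end of that row on the left and to the other end on the right. The two bonds within the row change as well: C5-C6 drops to a single bond, and C7-C5 rises to a double bond. The tert-butyl group and the three hydrogens on Si3 stay where they are, and the two molecules are isomers.

What is new on the right? C7 is now a methylene end of a terminal double bond and bears no silicon. C6 now bears four different groups: a hydrogen, the tert-butyl group, the silyl group and the vinyl group made up of C5 and C7. It is drawn as a stereocentre with one definite configuration.

The geometries come from B3LYP-D3(BJ)/def2-SVP; the barriers, electronic energies in the gas phase, count from the reactant at its lowest located minimum. The barrier of this step: 53.4 kcal/mol at B3LYP/def2-SVP; 52.3 kcal/mol at B3LYP-D3(BJ)/def2-SVP; the move, -1.1 kcal/mol. Of its class 34 steps are computed alike: for them that move has a median of -1.9 kcal/mol, and eight of ten lie between -2.8 kcal/mol and -0.3 kcal/mol: this step lies inside that span. The barrier at B3LYP/def2-SVP with the class's median added came within 1.6 kcal/mol of the barrier at B3LYP-D3(BJ)/def2-SVP in eight of ten or more of these steps: allow for as much on a next step of the class. Held against this step: the sum, 51.5 kcal/mol, lies 0.8 kcal/mol from the barrier at B3LYP-D3(BJ)/def2-SVP, 52.3 kcal/mol: inside the allowance.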